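An acetyl group and a dioxolane ring sit on the carbon next to the ketene carbon in the first molecule, and a methoxy group sits on one end of the alkyne in the second: `C[C:1](=[O:4])[C:9](C1OCCO1)=[C:3]=[O:5].CO[C:2]#[CH:7]>>CO[c:2]1[o:4][c:1](C)[c:9](C2OCCO2)[c:3](=[O:5])[cH:7]1`. The step drawn here, read from left to right, is a [4+2] cycloaddition of an alpha-oxoketene with an alkyne to a 4H-pyran-4-one.

In `C[C:1](=[O:4])[C:9](=[C:3]=[O:5])C1OCCO1`, C9 carries the dioxolane ring through that ring's carbon between the two oxygens, is double-bonded to the ketene carbon C3, and is single-bonded to the acetyl carbon C1. C1 bears a methyl group and the carbonyl oxygen O4; C3 bears the terminal oxygen O5 and has no other substituent. O4, C1, C9 and C3 make up a chain of four atoms. In `[CH:7]#[C:2]OC`, the triple bond joins C2 and C7. C2 bears the methoxy group through its oxygen, and C7 bears a hydrogen. The two ends of the alkyne differ as drawn, and the labels assign them: the methoxy-bearing C2 goes to the oxygen end of the chain, and the hydrogen-bearing C7 goes to the ketene carbon. Two bonds form: O4-C2 joins the acetyl oxygen to the alkyne carbon with the methoxy group, and C3-C7 joins the ketene carbon to the alkyne carbon with the hydrogen. No bond breaks. O4-C1 drops to a single bond, C9-C3 drops to a single bond, and C2-C7 drops to a double bond. C1-C9 rises to a double bond. What is new in `CO[c:2]1[cH:7][c:3](=[O:5])[c:9](C2OCCO2)[c:1](C)[o:4]1` is a six-membered ring of O4, C1, C9, C3, C7 and C2, with the methoxy group on C2 beside the ring oxygen and O5 now a ring carbonyl oxygen on C3.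

Barriers from the separated molecules, in electronic energy, in the gas phase, on geometries optimised at B3LYP-D3(BJ)/def2-SVP. This step's barrier is 5.0 kcal/mol at B3LYP-D3(BJ)/def2-SVP and 8.5 kcal/mol at B3LYP-D3(BJ)/def2-TZVP: it moves by +3.5 kcal/mol. Over 127 steps of the class, computed alike, that change has a median of +3.4 kcal/mol; its middle eight tenths run from +2.9 kcal/mol to +4.1 kcal/mol: this step lies inside that span. The barrier at B3LYP-D3(BJ)/def2-SVP with the class's median added came within 0.7 kcal/mol of the barrier at B3LYP-D3(BJ)/def2-TZVP in eight of ten or more of these steps: allow for as much on a next step of the class. For this step too the sum came within the allowance: 8.4 kcal/mol, 0.1 kcal/mol from its barrier at B3LYP-D3(BJ)/def2-TZVP; with nothing added the two barriers lie 3.5 kcal/mol apart; this step is one of the 127 steps counted.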